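Student: How close can somebody come to the transition state of this substitution who has only the drawn structures to go on?

Let us begin with what the forecaster could see, and what it could see nothing of. It had the two reactants, `C[S-:6]` and `CC[CH:9]([Br:1])CC`, and the two products, `CC[CH:9](CC)[S:6]C` and `[Br-:1]`. It had been told which bonds change: S6-C9 forms and C9-Br1 breaks. It knew the method and the medium. It had no energy, no distance and no charge from the calculation. Anyone can read a few more things off the drawings. S6 bears the formal negative charge on the left side, and Br1 bears it on the right. C9 carries one hydrogen, two ethyl groups and the bromine, so it is a secondary carbon. The sulfur carries one methyl group on both sides of the arrow.

From there the forecaster reasoned toward a barrier. It thought that the two ethyl groups on C9 would make the approach of the sulfur harder than at a primary carbon. It reasoned that a soft, polarizable sulfur anion should pair well with a soft bromide that leaves, and that this should keep the barrier in check. It also argued that the medium would not hold the anion tightly enough to inflate the barrier. For the geometry, the forecaster assumed that both partial bonds would be stretched beyond their normal lengths. It expected the step to release energy, since it judged the new bond to sulfur to be stronger than the bond to bromine. The forecaster concluded that the transition state should come early, with the bromine only somewhat moved away and the sulfur still at a distance. It expected the ethyl groups to push the sulfur out a bit further still.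

Now to the calculation, one item at a time, and names come before anything else: partner A is `C[S-:6]`, which bears S6, and partner B is `CC[CH:9]([Br:1])CC`, which bears Br1 and C9. Start with the geometry. In the starting bromide the optimised structure has a C9-Br1 distance of 2.03 Å at the reactant end of the path. At the saddle point the same pair of atoms shows a C9-Br1 distance of 2.52 Å at the transition state. Concerning that distance, the forecast of 2.45 Å for C9-Br1 came out 0.07 Å too short, which counts as a hit. The other bond has its end point in the sulfide, with an S6-C9 distance of 1.86 Å at the product end of the path. On the way there the saddle point has an S6-C9 distance of 2.93 Å at the transition state. The forecast of 2.50 Å for S6-C9 came out 0.43 Å too short. The three reacting atoms enclose an angle S6-C9-Br1 of 148° at the transition state, and the structure has a single imaginary frequency of 326i cm-1.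

Next comes the energy, and a convention has to be stated once: what follows is electronic energy at ωB97M-V/def2-TZVP on geometries from B3LYP-D3(BJ)/ma-def2-SVP (with p functions on hydrogen) in a conductor-like polarizable continuum model of acetonitrile wherever nothing else is named, with each barrier counted from the separated molecules; the geometries were optimised in that medium too. A splitting of the barrier into its parts is available for the level of the geometries, where the 0.0 kcal/mol of electronic energy to distort partner A, the 13.3 kcal/mol of electronic energy to distort partner B and the electronic interaction energy of -6.1 kcal/mol between them add up to the barrier of 7.2 kcal/mol in electronic energy above the separated molecules at B3LYP-D3(BJ)/ma-def2-SVP (with p functions on hydrogen) in a conductor-like polarizable continuum model of acetonitrile. The reaction as a whole comes out with a -37.5 kcal/mol reaction energy in electronic energy between the separate, relaxed molecules of the two sides at ωB97M-V/def2-TZVP//B3LYP-D3(BJ)/ma-def2-SVP (with p functions on hydrogen) in a conductor-like polarizable continuum model of acetonitrile. For the climb itself the calculation finds a 10.3 kcal/mol barrier in electronic energy above the separated molecules at ωB97M-V/def2-TZVP//B3LYP-D3(BJ)/ma-def2-SVP (with p functions on hydrogen) in a conductor-like polarizable continuum model of acetonitrile. On the height of that climb, the blind forecast of 22.0 kcal/mol for the barrier in electronic energy above the separated molecules at ωB97M-V/def2-TZVP//B3LYP-D3(BJ)/ma-def2-SVP (with p functions on hydrogen) in a conductor-like polarizable continuum model of acetonitrile came out 11.7 kcal/mol too high.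

What remains is the look of the transition state, that is, how far along the two bonds stand there. One more convention is needed for this: by bond order is meant the Wiberg bond order in the IAO basis, by charge the IAO charge, at B3LYP-D3(BJ)/ma-def2-SVP (with p functions on hydrogen). Bond by bond, S6-C9 stands at 24% of its change in bond order at the transition state, and C9-Br1 stands at 49% of its change in bond order. The charges tell where the electrons are at that point. Sulfur starts as S6 with a charge of -0.89 e at the reactant end of the path and reaches the saddle point as S6 with a charge of -0.71 e at the transition state. Bromine goes from Br1 with a charge of -0.20 e at the reactant end of the path to Br1 with a charge of -0.61 e at the transition state. Counted over whole molecules, partner A has given up 0.21 e of charge at the transition state. For both bonds at once, on average the two forming and breaking bonds stand at 36% of their change in bond order at the transition state. As to where on the path the saddle point lies, the blind forecast that the transition state would be early holds: the transition state is early.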